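The ring of atoms in which the bonds change at the saddle point of the step `CC(C)(C)[C:9]([O:7][CH2:2][CH:3]=[CH2:8])=[S:6]>>CC(C)(C)[C:9](=[O:7])[S:6][CH2:8][CH:3]=[CH2:2]` has six members, S6, C9, O7, C2, C3 and C8, arranged as a boat. The step drawn here, read from left to right, is a concerted [3,3] rearrangement of an O-allylic thiono compound to the S-allylic thiolo compound. In the reactant, C9 carries a tert-butyl group, a double bond to S6 and a single bond to O7. O7 bears a three-carbon allyl chain through C2, a methylene carbon with two hydrogens. C2 is singly bonded to C3, which has one hydrogen, and C3 is doubly bonded to C8, the terminal methylene carbon with two hydrogens. S6 and C8, the two ends of this open run of six atoms, share no bond in the reactant. Between them the new bond S6-C8 forms, and at the other side of the ring O7-C2 breaks. C9-O7 rises to a double bond and S6-C9 drops to a single bond. In the chain, C2-C3 rises to a double bond and C3-C8 drops to a single bond. In the product, S6 bears the allyl chain through C8, C9 bears O7 as a carbonyl oxygen, and C2 is the terminal methylene carbon. Measured from the reactant at its lowest located minimum, the two barriers share one level, B3LYP-D3(BJ)/def2-SVP, which also gave geometries and harmonic frequencies; the gas counts as ideal, 1 atm, 298.15 K; in this class one molecule passes through the saddle point. Three terms lead from the electronic barrier to the free energy of activation: zero-point energy, thermal enthalpy, and minus the temperature times the entropy, each as a change. The electronic barrier of this step, 27.6 kcal/mol, becomes 26.3 kcal/mol in free energy: the correction amounts to -1.3 kcal/mol. In the 236 steps counted for this class the median correction is -0.9 kcal/mol, four in five from -1.6 kcal/mol to -0.1 kcal/mol; this step's correction lies inside that range. For a further step of the class: its electronic barrier less 0.9 kcal/mol, margin 0.8 kcal/mol: enough in at least four of five counted steps. 27.6 kcal/mol less 0.9 kcal/mol leaves 26.7 kcal/mol; computed: 26.3 kcal/mol; the gap, 0.4 kcal/mol, lies inside the margin.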